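`F[B-:7](F)([CH2:2][CH:1]=[CH2:3])[N+:6](C1CC1)=[CH2:9]`

Take the ring of six atoms in which the bonds change: B7, C2, C1, C3, C9 and N6. Here is the step as drawn: `F[B-:7](F)([CH2:2][CH:1]=[CH2:3])[N+:6](C1CC1)=[CH2:9]>>F[B:7](F)[N:6](C1CC1)[CH2:9][CH2:3][CH:1]=[CH2:2]`. The step drawn here, read from left to right, is a transfer of the allyl group from boron to the imine carbon within the adduct of an allylborane with an imine, over a ring of six, giving an aminoborane.

What can you read off the drawing? Boron carries two fluorines, the three-carbon chain through C2, and N6, and it bears the negative formal charge. N6 bears the positive one, holds a ring of three carbons, and is double-bonded to C9. Now follow the ring around. C3-C9 forms. C2-B7 breaks. C1-C2 rises to a double bond, while C3-C1 drops to a single bond. N6-C9 drops to a single bond as well. At the saddle point, the six atoms lie in a chair.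

So what is open? How high is the barrier? From which starting point do you count it? And what happens to the number when you change the level of theory?

Let us settle the convention: unless something else is named, barriers are counted from the reactant at its lowest located minimum and given in electronic energy, in the gas phase, at ωB97M-V/def2-TZVP//B3LYP-D3(BJ)/def2-SVP. How high is the barrier, then? The calculation finds a barrier that comes to 9.7 kcal/mol above the reactant at its lowest located minimum, in electronic energy at ωB97M-V/def2-TZVP//B3LYP-D3(BJ)/def2-SVP in the gas phase.

Is there another starting point? Yes: the minimum at the reactant end of the path. The step has a barrier that comes to 9.7 kcal/mol above the minimum at the reactant end of the path, in electronic energy at ωB97M-V/def2-TZVP//B3LYP-D3(BJ)/def2-SVP in the gas phase.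

Now keep the structures and change the level. Level after level on the same structures (the saddle point and the minima on both sides, from B3LYP-D3(BJ)/def2-SVP), the barrier in electronic energy above the reactant at its lowest located minimum in the gas phase reads 6.6 kcal/mol at B3LYP-D3(BJ)/def2-SVP, 7.9 kcal/mol at B3LYP-D3(BJ)/def2-TZVP, 8.3 kcal/mol at ωB97X-D/def2-SVP and 9.7 kcal/mol at ωB97M-V/def2-TZVP.

How far does each of two levels move the barrier away from the level of the geometry? With B3LYP-D3(BJ)/def2-SVP as the reference, B3LYP-D3(BJ)/def2-TZVP//B3LYP-D3(BJ)/def2-SVP gives a barrier, counted from the reactant at its lowest located minimum, that is 1.3 kcal/mol higher, in electronic energy in the gas phase. Likewise, with B3LYP-D3(BJ)/def2-SVP as the reference, ωB97X-D/def2-SVP//B3LYP-D3(BJ)/def2-SVP gives a barrier, counted from the reactant at its lowest located minimum, that is 1.7 kcal/mol higher, in electronic energy in the gas phase.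

Where does the step lead? It ends at the aminoborane `C=CCCN(B(F)F)C1CC1`. The step has a reaction energy of -24.6 kcal/mol between the minima at the two ends of the path, in electronic energy at B3LYP-D3(BJ)/def2-SVP in the gas phase. It also has a reaction energy of -26.1 kcal/mol between the minima at the two ends of the path, in electronic energy at ωB97M-V/def2-TZVP//B3LYP-D3(BJ)/def2-SVP in the gas phase.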